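`[H]/[N:8]=[C:4](\C)[C:9](=[O:7])[NH:6]O`

C4 bears a methyl group and a doubly bonded imine nitrogen, N8, that carries one hydrogen; its neighbour C9 is a carbonyl carbon, with oxygen O7, and bears N6, which carries one hydrogen and a hydroxyl group: `[H]/[N:8]=[C:4](\C)[C:9](=[O:7])[NH:6]O>>C[C:4]([NH:8][NH:6]O)=[C:9]=[O:7]`. The steps of one class all share one pattern of changing bonds between the same elements; in this step a nitrogen-nitrogen bond forms, a carbon-nitrogen bond breaks, a carbon-carbon single bond becomes a double bond and a carbon-nitrogen double bond becomes a single bond; the members are steps that start from one molecule, taken from a public data set and computed anew. In the steps of one class the same bonds change and the same ones share an atom; the members have at most 9 non-hydrogen atoms. The reactant is a hydroxamic acid whose carbonyl carbon is joined directly to an imine carbon, an open chain with no ring as drawn. C9 has three neighbours in it, C4, O7 and N6, and N8 has two, C4 and its hydrogen. N6 stands on C9 in the reactant and on N8 in the product. N6-C9 breaks and the new bond N6-N8 forms. C4-N8 drops to a single bond and C9-C4 rises to a double bond. The saddle point has a ring of four atoms, N6, C9, C4 and N8, and O7 lies outside it. The product is a ketene, with C4, C9 and O7 in a cumulated chain. C4 now bears N8 through a single bond beside its methyl group, C9 bears no nitrogen, and the new nitrogen-nitrogen link makes the side chain on C4 a hydrazine with a hydroxyl group on N6. One level throughout, B3LYP-D3(BJ)/def2-SVP, geometries and harmonic frequencies included; 298.15 K, an ideal gas at 1 atm; in this class one molecule passes through the saddle point; each barrier is taken from the minimum at the reactant end of the path. Zero-point energy, thermal enthalpy and entropy all change on the way up; the first two changes, and minus the temperature times the third, make the electronic barrier a free energy of activation. In free energy the barrier of this step reads 84.4 kcal/mol, in electronic energy 85.2 kcal/mol: they differ by the correction, -0.8 kcal/mol. -1.5 kcal/mol is the median correction over 56 of the class's steps, and -2.5 kcal/mol to -0.6 kcal/mol holds four in five of them; the step told here lies inside that range. An estimate for a further step of the class: its electronic barrier with 1.5 kcal/mol taken off, give or take 1.0 kcal/mol; at least four counted steps in five bear that out. The rule's answer for this step is 83.7 kcal/mol, the calculated barrier 84.4 kcal/mol; they part by 0.7 kcal/mol: inside the margin.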